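`C/[N:2]=[CH:4]/[CH:1]=[CH:6]\[O:5][C:7](=O)c1ccco1>>C[N:2](/[CH:4]=[CH:1]\[CH:6]=[O:5])[C:7](=O)c1ccco1`

`C[Si](C)(C)C[C:7](=O)[O:5]/[CH:6]=[CH:1]\[CH:4]=[N:2]\C>>C[Si](C)(C)C[C:7](=O)[N:2](C)/[CH:4]=[CH:1]\[CH:6]=[O:5]`

Read from left to right, both reactions drawn here are of one class: each is a 1,5-shift of an acyl group from oxygen to nitrogen.

In both the 2-furyl member and the (trimethylsilyl)methyl member, the reactant has the same open chain: N2 carries a methyl group and is doubly bonded to C4, C4 is joined to C1, C1 is doubly bonded to C6, and C6 is bonded to O5. O5 is the single-bonded oxygen of an ester whose carbonyl carbon is C7, so each molecule combines an imine with an enol ester. In each reaction, N2-C7 forms and O5-C7 breaks. Along the chain, C4-C1 rises to a double bond, C6-O5 rises to a double bond, N2-C4 drops to a single bond and C1-C6 drops to a single bond. Each product is an amide: N2 is bonded to its methyl group, to C4 and to C7, and the chain ends in an aldehyde at C6 and O5. The one group that is changed stands directly on C7, an atom of both the bond that forms and the bond that breaks. In the 2-furyl member it is a five-membered ring of four carbons and one oxygen, attached through the ring carbon next to that oxygen. In the (trimethylsilyl)methyl member it is a methylene carbon bearing a silicon atom with three methyl groups.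

Two barriers that lie 1.0 kcal/mol or less apart count as too close to call; the two barriers have the same kind of zero: the reactant at its lowest located minimum; the geometries come from B3LYP-D3(BJ)/def2-SVP for both kinds of energy, the harmonic frequencies from the same level; all barriers here come from one level, B3LYP-D3(BJ)/def2-SVP, in the gas phase; 298.15 K and 1 atm, ideal gas, are the conditions of the free energies.

In electronic energy, the 2-furyl member has a barrier of 12.9 kcal/mol and the (trimethylsilyl)methyl member one of 13.7 kcal/mol: 0.8 kcal/mol apart, and so too close to call.

In free energy the barrier is 14.4 kcal/mol for the 2-furyl member and 15.9 kcal/mol for the (trimethylsilyl)methyl member: the 2-furyl member has the lower barrier, by 1.5 kcal/mol.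

Going from electronic energy to free energy, the barrier of the 2-furyl member moves by +1.5 kcal/mol, that of the (trimethylsilyl)methyl member by +2.2 kcal/mol; with its sign, as the (trimethylsilyl)methyl member's barrier less the 2-furyl member's, the gap reads +0.8 kcal/mol and then +1.5 kcal/mol: a move of 0.7 kcal/mol.

Taking the counted pairs of the class together, 171 pairs of 150 reactions, a gap moves by 0.4 kcal/mol in the median where a barrier moves by 2.2 kcal/mol (sizes alone), and by 1.0 kcal/mol or less in eight pairs of ten; of the 103 pairs with a called gap in electronic energy the order is the same in free energy for 92, the other way round for none and too close to call for 11; this pair is among those counted.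

As for a further pair of this class, take the gap in electronic energy as the estimate of the gap in free energy, usually to within 1.0 kcal/mol; a single barrier is another matter: its median move, 2.2 kcal/mol, is at least twice the gap's, 0.4 kcal/mol; none of these numbers says how accurate the harmonic treatment is.

Here the gap moves by 0.7 kcal/mol, which is within the allowance of 1.0 kcal/mol; and an order that cannot be called in electronic energy is called in free energy: the lower barrier is the 2-furyl member's.

How often such an estimate holds was counted on some computed cases of the class; for further cases it may hold less often.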